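Of the two ring bonds that have to break here, which one has travelled further by the saddle point?

The step as drawn: `C[N:9]1[C:2](=O)[CH2:8][C@@:1]1(C)c1ccc(Br)cc1>>C[N:9]=[C:2]=O.C[C:1](c1ccc(Br)cc1)=[CH2:8]`. The step drawn here, read from left to right, is a [2+2] cycloreversion of a beta-lactam to an alkene and an isocyanate.

Reading the drawing first. The reactant holds a four-membered ring made of N9, C2, C8 and C1. C2 carries the carbonyl oxygen, N9 carries a methyl group, and C8 is a plain methylene. C1 is the crowded-looking corner of the drawing only in the sense of having two substituents: a methyl group and a para-bromophenyl ring. Two bonds break, C8-C2 and C1-N9, and they sit opposite each other in the ring. The other two ring bonds stay. C8-C1 rises to a double bond in the alkene, and N9-C2 rises to a double bond in the isocyanate.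

So the open points are these. Do the two breaking bonds stretch in step? Where does the saddle point lie between the ring and the two fragments? Which end of the bond to nitrogen takes up electrons? How high is the climb, and where does the step end?

Start with distances. The ring has a C8-C2 distance of 1.54 Å at the reactant end of the path and a C1-N9 distance of 1.48 Å. The optimised saddle point has lengths of 1.65 Å for C8-C2 and 2.58 Å for C1-N9 at the transition state. It carries a single imaginary frequency of 99i cm-1, and C1-N9 makes up 68% of the stretching of the two breaking bonds in the imaginary mode.

Next, bond orders, with one note for later: the charges are IAO charges and the bond orders are of Wiberg's kind, in the IAO basis, at B3LYP-D3(BJ)/def2-SVP. Here the bond order of C1-N9 at the transition state, 0.15, is smaller than that of C8-C2, 0.73. In terms of progress, C8-C2 has covered 22% of the way to its product bond order at the transition state, and C1-N9 has covered 85% of the way to its product bond order. That gives the answer to my opening question: at the transition state, C8-C2 is less advanced than C1-N9. The two ring bonds that stay stand at C8-C1 with a bond order of 1.17 at the transition state and N9-C2 with a bond order of 1.47.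

Where on the path are we? The two breaking bonds have made 53% of their change in bond order on average, and the transition state is central.

Now the electrons at the two ends of the opening bond. N9 carries -0.20 e on N9 at the reactant end of the path, then -0.42 e on N9 at the transition state. C1 carries 0.14 e on C1 at the reactant end of the path, then 0.19 e on C1 at the transition state.

Last come the energies, and a convention to keep in mind for them: unless the sentence names something else, read every energy as free energy (low modes after Grimme, 1 atm) at PBE0-D3(BJ)/def2-SVP on geometries from B3LYP-D3(BJ)/def2-SVP in the gas phase and every barrier as measured from the reactant at its lowest located minimum. For the climb to the saddle point, the calculation gives a barrier of 49.6 kcal/mol at PBE0-D3(BJ)/def2-SVP//B3LYP-D3(BJ)/def2-SVP in the gas phase, in free energy (low modes after Grimme, 1 atm), above the reactant at its lowest located minimum. And where does the step end? The two fragments come out with a reaction energy of 9.2 kcal/mol at PBE0-D3(BJ)/def2-SVP//B3LYP-D3(BJ)/def2-SVP in the gas phase, in free energy (low modes after Grimme, 1 atm), between the separate, relaxed molecules of the two sides. For steps of this kind the more reliable ωB97M-V/def2-TZVP puts the reaction energy about 8 kcal/mol lower than PBE0-D3(BJ)/def2-SVP does, which would make it about +1 kcal/mol in free energy for this step.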